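In `O=[CH:4][C@H:3](O)[C:5](=[O:13])[NH2:9]>>O[CH:3]=[C:5]=[O:13].O=[CH:4][NH2:9]` five atoms carry labels. C4 is the carbon of an aldehyde group, with one hydrogen and a doubly bonded oxygen that has no label. C3, next to it, is a stereocentre. It bears a hydroxyl group and one hydrogen and stands between C4 and C5. C5 is the carbonyl carbon of a primary amide, O13 is its oxygen, and N9 is its nitrogen with two hydrogens. The reactant `O=[CH:4][C@H:3](O)[C:5](=[O:13])[NH2:9]` is a chain of three carbon atoms with an aldehyde at one end, an amide at the other and an alcohol in the middle.

In `[H]/[N:6]=[C:1](/C)[O:7][CH:14]1C[CH2:15]1>>C[C:1]([NH2:6])=[O:7].C1[CH:15]=[CH:14]1` five atoms carry labels. C1 is the carbon of an imidate group: it bears a methyl group, a double bond to N6 and a single bond to O7. N6 carries one hydrogen, which has no label. O7 is the bridge from C1 to C14. The group on the oxygen is a ring of three carbon atoms. C14 and C15 are neighbours in it, the remaining ring member is a methylene group with no label, and H15 is one of the two hydrogens on C15.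

Now the changes in the hydroxy amide. N9-C4 forms: the amide nitrogen ends on the aldehyde carbon. C5-N9 breaks, and C3-C4 breaks. C3-C5 rises to a double bond. N9, C4, C3 and C5 are the four named atoms that form a ring at the saddle point; O13 stands outside that ring, attached to C5. Two molecules are there at the end. One is `O=[CH:4][NH2:9]`, formamide, in which C4 keeps its hydrogen and its oxygen and N9 keeps its two hydrogens. The other is `O[CH:3]=[C:5]=[O:13]`, a ketene with a hydroxyl group on C3, in which C3, C5 and O13 are joined by two double bonds in a row. Every hydrogen stays on the atom that bears it in the reactant.

In the cyclopropyl imidate H15 is the atom that moves. C15-H15 breaks and N6-H15 forms. O7-C14 breaks, and the carbon ring leaves the oxygen. C14-C15 rises to a double bond, C1-O7 rises to a double bond, and C1-N6 drops to a single bond. N6, C1, O7, C14, C15 and H15 form a ring of six atoms at the saddle point. The products are `C[C:1]([NH2:6])=[O:7]`, acetamide, with two hydrogens on N6 and a carbonyl group made of C1 and O7, and `C1[CH:15]=[CH:14]1`, cyclopropene, the carbon ring with a double bond between C14 and C15.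

Each reaction delivers a primary amide, and each leaves a partner with a carbon-carbon double bond that is absent from its reactant. In each, one bond forms and two break. The drawings differ in several respects. The first reaction starts from an amide and hands its nitrogen to another carbonyl carbon; the second reaction starts from an imidate and turns it into an amide on the spot, nitrogen and carbon staying joined. The ring at the saddle point has four atoms, all carbon or nitrogen, in the first reaction and six atoms, one of them hydrogen, in the second. The first reactant holds three oxygen atoms and a stereocentre, which is gone in the products; the second holds one oxygen atom and a carbon ring that remains closed in the product. Read off the drawings, one or more of the bonds that form or break in the second reaction end at a hydrogen atom, in the first reaction none does; both start from one molecule and end as more than one.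

The level is ωB97M-V/def2-TZVP on geometries from B3LYP-D3(BJ)/def2-SVP in the gas phase throughout; each barrier is counted from the minimum at the reactant end of the path. Temperature 298.15 K; zero-point and thermal terms from a frequency calculation at B3LYP-D3(BJ)/def2-SVP. From electronic energy to free energy, the first reaction's barrier in kcal/mol reads 63.1 (electronic energy), 61.9 (zero-point energy added), 61.3 (enthalpy), 62.8 (free energy, harmonic, 1 atm), 62.5 (free energy, low modes after Grimme, 1 M). For the second reaction, in kcal/mol: 66.2 in electronic energy, 61.2 with zero-point energy, 61.3 as an enthalpy, 61.4 as a free energy (harmonic, 1 atm), 61.2 as a free energy (low modes after Grimme, 1 M). Moving the standard state from 1 atm to 1 M leaves both free-energy barriers as they are: in each reaction one species goes in and one saddle point comes out. The low modes' treatment after Grimme moves the first reaction's barrier by about -0.2 and the second's by about -0.2 kcal/mol in the last step, apart from the standard state.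

For the hydroxy amide that splits through a ring of four atoms, the first reaction's zero-point step, -1.2 kcal/mol, lies between the first and the last tenth of the 2,894 reactions from one molecule with no hydrogen among the atoms whose bonds form or break, whose changing bonds close a ring of four: median -1.9, first and last tenth -3.3 and -0.8 kcal/mol. With the cyclopropyl imidate, whose H15 passes from C15 to N6, -5.0 kcal/mol is the second reaction's zero-point step; the 624 reactions from one molecule, where a hydrogen goes from carbon to nitrogen, have a median of -3.9, with the first tenth at -4.9 and the last at -3.1 kcal/mol: it lies below the first. Across the pair, one cleavage among carbon and nitrogen atoms and one with a hydrogen in transit, adding zero-point energy moves the second reaction's barrier by -5.0 and the first reaction's by -1.2 kcal/mol: the second reaction's step is the lower by 3.8 kcal/mol. Counting the bonds to hydrogen off the drawings gives five in `NC(=O)[C@@H](O)C=O` and nine in `[H]/[N:6]=[C:1](/C)[O:7][CH:14]1C[CH2:15]1`; above 2,500 cm-1 the first reaction has five modes in the reactant and five at the saddle point, the second nine and eight; in both the first count equals the number of bonds to hydrogen atoms; in the second reaction one bond to hydrogen breaks, C15-H15, and one such mode is missing at the saddle point; in the first reaction none breaks and none is missing. For the bonds to hydrogen, among them C15-H15 that breaks, the modes above 2,500 cm-1 move the first reaction's barrier by -0.6 and the second's by -4.6 kcal/mol: the second reaction's part is the lower by 4.0 kcal/mol; all other modes together move the first's by -0.6 and the second's by -0.4 kcal/mol. In the pair of amide cleavage and hydrogen shift, the zero-point step is the lower where a hydrogen is among the atoms whose bonds form or break, as in 78 of 100 pairs of this kind. In the second reaction the bond to hydrogen that is being broken has lost its stiff stretch at the saddle point: that motion has become the way over the barrier; half a quantum of a stretch near 3,000 cm-1, some 4 kcal/mol, is no longer there to be paid. Between the hydroxy amide and the cyclopropyl imidate, the second reaction's barrier is the higher by 3.1 kcal/mol in electronic energy and the lower by 1.3 kcal/mol in free energy (low modes after Grimme, 1 M): the two have changed places.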